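`c1cc(ccc1/C=C/[CH2:9][C@@H:2]1[C@@:3]([c:5]2cnccc2)(/[C:4](=N\C)S)[CH2:1][CH2:8][CH2:7][CH2:6]1)F`

On ring carbon C3 we have a thioimidic group through C4 and a pyridine ring through C5, and on its neighbour C2 an allylic chain through C9 that ends in a fluorophenyl ring. We put the whole molecule on the board: `c1cc(ccc1/C=C/[CH2:9][C@@H:2]1[C@@:3]([c:5]2cnccc2)(/[C:4](=N\C)S)[CH2:1][CH2:8][CH2:7][CH2:6]1)F`. The moving part is the ring itself, C3-C1-C8-C7-C6-C2. No bond forms or breaks: this is a cyclohexane ring moving out of its chair. C3 carries no hydrogen, C2 carries one, and C1, C8, C7 and C6 are methylene carbons. Both geometries and energies were obtained with a neural network potential named OrbMol v2. In the chair, C4 on C3 is axial, C5 on C3 is equatorial and C9 on C2 is axial.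

The forecaster started from bare cyclohexane and asked how the substituents would shift its barrier and its twist-boat energy. It saw a strained start, with C4 pressing on the axial hydrogens at C8 and C6 and C9 pressing on those at C1 and C7, and judged that twisting would splay both groups outward and bring the twist-boat down a little relative to the chair. The barrier seemed the harder call, for flattening through a half-chair forces torsions toward eclipsing, and doing that at the C3-C2 bond would push the pyridine and C9 together. The forecaster reasoned that the ring could instead flatten on the far side, around C1, C8, C7 and C6, and keep that bond staggered for longer. It judged that relief of axial strain and this added torsional cost would roughly cancel, leaving the barrier near the parent value. The side chain and the fluorophenyl ring, it thought, would only swing to follow, with little effect beyond some lost dispersion contact.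

Where does the ring go from here? From the chair the ring moves to a twist-boat. We follow the whole ring with a single coordinate: the ring's puckering amplitude moves from 0.56 Å through 0.57 Å at the saddle point to 0.77 Å. Values are gas-phase electronic energy, measured from the starting minimum. The ring pays a barrier of 6.4 kcal/mol. The path was followed from a single initial conformer. The guess of 10.5 kcal/mol for the barrier turned out 4.1 kcal/mol too high. Now we turn to the two minima. The end lies 2.6 kcal/mol above the start. On the board we add a return barrier of 3.8 kcal/mol. For end minus start the guess stood at 4.5 kcal/mol, 1.9 kcal/mol too high. The potential stands in for ωB97M-V with def2-TZVPD. We underline one point for the next molecule of this kind: a chair with an axial group need not be the lower of the ring's two chairs. The inverted chair lies beyond this step and was not calculated.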